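The bonds to be made and broken can all be read from the scheme `C[C:1]#[N+:9][CH2-:4].C[C:5]#[C:6]Br>>C[C:1]1=[N:9][CH2:4][C:5](C)=[C:6]1Br`. As drawn, from left to right, this step is a 1,3-dipolar cycloaddition of a nitrile ylide to an alkyne.

Two bonds form: C1-C6 and C4-C5. Each joins a carbon of the ylide to a carbon of the alkyne, and neither is present in the starting molecules. No bond breaks outright. C6-C5 drops to a double bond, and those two carbons stay joined.

The ylide, `[CH2-:4][N+:9]#[C:1]C`, is an open chain of four heavy atoms: a methyl carbon, then C1, N9 and C4. C1 carries the methyl group and is drawn with a triple bond to N9. N9 carries a formal positive charge. C4 is a methylene end with two hydrogens and a formal negative charge, and a single bond joins it to N9. The two formal charges stand on neighbouring atoms, and the molecule as a whole is neutral.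

The alkyne, `C[C:5]#[C:6]Br`, is a chain of three carbons with a bromine at one end. C5 carries a methyl group, C6 carries the bromine, and a triple bond joins C5 and C6.

The step as drawn pairs the atoms in one particular way: the methylene end C4 meets the methyl-bearing C5, and the methyl-bearing C1 meets the bromine-bearing C6. Beyond these atoms the two molecules bring two methyl groups, one bromine and two hydrogens, and each of these stays on its own carbon.

The product, `C[C:1]1=[N:9][CH2:4][C:5](C)=[C:6]1Br`, is a five-membered ring of C1, N9, C4, C5 and C6, with both formal charges gone. N9 now has a double bond to C1, C4 is a ring methylene, and the ring's second double bond lies between C5 and C6.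

B3LYP-D3(BJ)/def2-SVP for energies, geometries and harmonic frequencies alike, ideal gases at 298.15 K and 1 atm each; in this class two molecules meet at the saddle point, and barriers count from the separated molecules. From electronic to Gibbs free energy a barrier adds three changes: zero-point energy, thermal enthalpy, and entropy times minus the temperature. The barrier goes from 6.1 kcal/mol in electronic energy to 16.6 kcal/mol in free energy: by +10.5 kcal/mol. By itself the entropy term is +10.0 kcal/mol: two molecules that moved freely are one unit at the saddle point, and that motion is now vibration. In the 31 reactions counted for this class the median correction is +12.4 kcal/mol, four in five from +11.3 kcal/mol to +13.9 kcal/mol; here it lies under that range. Among these reactions a correction of +12.4 kcal/mol brought the electronic barrier to the one in free energy, within a margin of 1.5 kcal/mol, in at least four cases in five. 6.1 kcal/mol plus 12.4 kcal/mol makes 18.5 kcal/mol; computed: 16.6 kcal/mol; the gap, 1.9 kcal/mol, lies outside the margin.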